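Question: which bonds change in this step, between which labelled atoms, and how large is its barrier?

The groups around the reacting atoms can be read off the reaction as drawn: `C=[C:2]1[O:8][C:4](=O)[C@:5]1(C)c1ccncc1>>C=[C:2]=[O:8].C[C:5](c1ccncc1)=[C:4]=O`. As drawn, from left to right, this step is a [2+2] cycloreversion of a 4-alkylidene beta-lactone to two ketenes.

C5 carries a methyl group and a pyridine ring, joined through the ring carbon opposite the nitrogen, and it is the stereocentre of the reactant. C2 carries an exocyclic methylene group, and C4 carries a carbonyl oxygen. The reactant has a four-membered lactone ring, and O8 is its ester oxygen, bonded to C2 and C4. Two bonds break: C5-C2 and C4-O8. C5-C4 rises to a double bond, and O8-C2 rises to a double bond. One product is ketene itself, `C=[C:2]=[O:8]`, in which C2 is the central carbon between the methylene end and O8. In the other product, `C[C:5](=[C:4]=O)c1ccncc1`, C4 is the central carbon of the ketene unit, between C5 and its carbonyl oxygen, and C5 bears the methyl group and the pyridine ring at the end of the new double bond.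

One level serves throughout, B3LYP-D3(BJ)/def2-SVP, and the energies are electronic; a barrier is counted from the reactant at its lowest located minimum; no structure was relaxed in a solvent model: each such model acts on the gas-phase geometries as they are. The barrier of this step is 48.0 kcal/mol in the gas phase, 45.1 kcal/mol in a conductor-like polarizable continuum model of acetonitrile; the shift with the change of medium is -2.9 kcal/mol. Taking the 55 counted steps of the class together, this change of medium moves the barrier by -4.7 kcal/mol in the median; -7.1 kcal/mol to -2.9 kcal/mol covers eight of ten steps; this step is one of the counted; it lies at the upper edge of that span. If a further step of this class is in question, the estimate of the barrier in the conductor-like model of acetonitrile is the value in the gas phase less 4.7 kcal/mol, in most cases within 2.4 kcal/mol (so far does the span reach from its median); the margin speaks of the shift alone and leaves open whether the continuum model is right; more than half of the median shift is margin here (2.4 kcal/mol of 4.7 kcal/mol): the direction carries to a further step, the size much less so. Carried out on this step, the rule gives 48.0 kcal/mol less 4.7 kcal/mol, that is 43.3 kcal/mol; the barrier computed in the conductor-like model of acetonitrile is 45.1 kcal/mol; the gap, 1.8 kcal/mol, lies inside the margin; without the 4.7 kcal/mol of the rule the gap is 2.9 kcal/mol.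

How often such an estimate holds was counted on some computed cases of the class; for further cases it may hold less often.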